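Two bonds have to be made in `CC[N+:4](=[CH2:9])[O-:8].C[C:7](C)=[N:3]C(F)(F)F>>CC[N:4]1[CH2:9][C:7](C)(C)[N:3](C(F)(F)F)[O:8]1`: C9-C7 forms and O8-N3 forms. C9-N4 drops to a single bond, and C7-N3 drops to a single bond; no bond is drawn as breaking outright. N4 carries the ethyl group, C7 its two methyl groups and N3 the trifluoromethyl group. The product `CC[N:4]1[CH2:9][C:7](C)(C)[N:3](C(F)(F)F)[O:8]1` holds a five-membered ring made of N4, C9, C7, N3 and O8. The step drawn here, read from left to right, is a 1,3-dipolar cycloaddition of a nitrone to an imine. This way round is computed here as a rival to the other one; whether partners of these two kinds take it in an experiment is not said here. At the saddle point the reacting atoms form a ring of five atoms, in the exo shape.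

How high is the barrier of this step? From which point on the path is it counted? Does the number stay the same when the level of theory changes, and when a solvent surrounds the molecules?

The count needs a convention. What follows is electronic energy at ωB97M-V/def2-TZVP on geometries from B3LYP-D3(BJ)/def2-SVP in the gas phase wherever nothing else is named, with each barrier counted from the separated molecules. On that footing the saddle point of this step carries a barrier of 22.6 kcal/mol in electronic energy above the separated molecules at ωB97M-V/def2-TZVP//B3LYP-D3(BJ)/def2-SVP in the gas phase. The two partners also meet in a complex at the reactant end of the path, and that minimum is a starting point of its own. Counted from there, the same saddle point carries a barrier of 31.2 kcal/mol in electronic energy above the complex of the two partners at ωB97M-V/def2-TZVP//B3LYP-D3(BJ)/def2-SVP in the gas phase. The two zeros also stand apart in a second setting: counted from the complex of the two partners the barrier in electronic energy at B3LYP-D3(BJ)/def2-SVP in the gas phase is 12.0 kcal/mol higher than counted from the separated molecules. Keep basis-set superposition in mind: with a double-zeta basis, partners that sit close use each other's basis functions, so the complex and the saddle point both come out a few kcal/mol too low relative to the separated molecules.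

The level of theory is the next thing to vary. Keeping the structures of the saddle point and of the minima on both sides as B3LYP-D3(BJ)/def2-SVP gave them, the barrier in electronic energy above the separated molecules in the gas phase is 15.3 kcal/mol at B3LYP-D3(BJ)/def2-SVP, 22.9 kcal/mol at B3LYP/6-31G(d), 19.3 kcal/mol at PBE0-D3(BJ)/def2-TZVP, 20.6 kcal/mol at ωB97X-D/6-311+G(d,p) and 22.6 kcal/mol at ωB97M-V/def2-TZVP. Each of these stands against the level that produced the geometries as a shift: set against B3LYP-D3(BJ)/def2-SVP, B3LYP/6-31G(d)//B3LYP-D3(BJ)/def2-SVP raises the barrier, counted from the separated molecules, by 7.6 kcal/mol, both in electronic energy in the gas phase. Next in the same comparison, set against B3LYP-D3(BJ)/def2-SVP, PBE0-D3(BJ)/def2-TZVP//B3LYP-D3(BJ)/def2-SVP raises the barrier, counted from the separated molecules, by 4.0 kcal/mol, both in electronic energy in the gas phase. In the same way, set against B3LYP-D3(BJ)/def2-SVP, ωB97X-D/6-311+G(d,p)//B3LYP-D3(BJ)/def2-SVP raises the barrier, counted from the separated molecules, by 5.3 kcal/mol, both in electronic energy in the gas phase.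

The medium comes last, with two continuum models for each of two solvents. Starting with the first solvent, going from the gas phase to a conductor-like polarizable continuum model of acetonitrile at B3LYP-D3(BJ)/def2-SVP, in electronic energy, moves the barrier, counted from the separated molecules, by 0.7 kcal/mol, which counts as about the same. With the second model of that solvent, going from the gas phase to the SMD (solvation model based on density) continuum model of acetonitrile at B3LYP-D3(BJ)/def2-SVP, in electronic energy, moves the barrier, counted from the separated molecules, by 0.7 kcal/mol, which counts as about the same. In the second solvent, going from the gas phase to a conductor-like polarizable continuum model of toluene at B3LYP-D3(BJ)/def2-SVP, in electronic energy, moves the barrier, counted from the separated molecules, by 0.5 kcal/mol, which counts as about the same. With its other model, going from the gas phase to the SMD (solvation model based on density) continuum model of toluene at B3LYP-D3(BJ)/def2-SVP, in electronic energy, moves the barrier, counted from the separated molecules, by 0.2 kcal/mol, which counts as about the same.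

Where does the step lead? The step shows a reaction energy of 19.7 kcal/mol in electronic energy between the minima at the two ends of the path at B3LYP-D3(BJ)/def2-SVP in the gas phase. The path ends with a reaction energy of 14.1 kcal/mol in electronic energy between the minima at the two ends of the path at ωB97M-V/def2-TZVP//B3LYP-D3(BJ)/def2-SVP in the gas phase.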